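What did the forecaster have? It had the structures, the bonds that change, the level, the medium and the question asked. It had no number of the calculation: no energy, no length, no charge. I start from the same drawing: `C[C:2](=[O:3])[CH:5]=[C:1]=[O:10].FC[C:6]#[CH:9]>>C[c:2]1[o:3][cH:9][c:6](CF)[c:1](=[O:10])[cH:5]1`. The step drawn here, read from left to right, is a [4+2] cycloaddition of an alpha-oxoketene with an alkyne to a 4H-pyran-4-one. Partner A is `C[C:2](=[O:3])[CH:5]=[C:1]=[O:10]`, which bears C1, C2, O3, C5 and O10, and partner B is `[CH:9]#[C:6]CF`, which bears C6 and C9.

I read the structures first. In partner A the chain runs O3, C2, C5, C1, and O10 stands on C1. A methyl group stands on C2. In partner B, C6 and C9 share the triple bond. The fluoromethyl group stands on C6, and C9 carries a hydrogen. Two bonds form: O3-C9 and C1-C6. The product holds a six-membered ring, with O10 as its ketone oxygen on C1. That much is plain from the drawing.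

Now the forecaster's reasoning, in order. The forecaster reasoned that C1 would be strongly electrophilic. It expected C1-C6 to be well advanced at the transition state. The forecaster judged that O3 would be a poor nucleophile toward an unactivated alkyne carbon, so it expected O3-C9 to lag. The forecaster argued, mistakenly, that a forming oxygen-carbon bond would be inherently long; an oxygen-carbon bond is by nature shorter than a comparable carbon-carbon bond. Next came the barrier. The forecaster judged that an alkyne bearing only a fluoromethyl group would be a mediocre partner. It reasoned that losing the alkyne's linearity and the ketene's cumulene conjugation would cost energy. The forecaster concluded that these costs should give a barrier above those of polar carbonyl or imine partners. Last came the look of the transition state. The forecaster reasoned that C1-C6 would be substantially formed while O3-C9 stayed long; it concluded that the ring would be partly built and the transition state central.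

I leave the forecast there and turn to the calculation. I start with the oxygen end. The optimised structure has O3-C9 measuring 2.11 Å at the transition state. The forecast of 2.40 Å for O3-C9 is 0.29 Å longer than the calculated value. Now the carbon end. In the calculation I find C1-C6 measuring 2.12 Å. The forecast of 2.10 Å for C1-C6 is 0.02 Å shorter than the calculated value and counts as a hit. The path ends with O3-C9 measuring 1.35 Å at the product end of the path and C1-C6 measuring 1.48 Å.

Lengths alone are one measure, so I take bond orders next. The charges are IAO charges and the bond orders are of Wiberg's kind, in the IAO basis, at B3LYP-D3(BJ)/def2-SVP. How far have the two forming bonds come? The computed structure carries an O3-C9 bond order of 0.24 at the transition state and a C1-C6 bond order of 0.30. O3-C9 has covered 21% of the way to its product bond order, and C1-C6 has covered 29% of the way to its product bond order. On average the two forming bonds stand at 25% of their change in bond order, and the pair shows a synchronicity of 0.85 at the transition state. The blind forecast that the transition state would be central does not hold: the saddle point is early. Along the path the bonds change in one stage.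

What about the remaining bonds among the reacting atoms? I note a C2-C5 bond order of 1.23 at the transition state, an O3-C2 bond order of 1.58 and a C5-C1 bond order of 1.43. The list goes on with a C9-C6 bond order of 2.45 and a C1-O10 bond order of 1.97.

Does charge move between the partners? Partner B has given up 0.09 e of charge at the transition state, and partner A has taken up 0.09 e of charge at the transition state. I check two atoms. For C1 the calculation has a charge of 0.51 e on C1 at the reactant end of the path and a charge of 0.44 e on C1 at the transition state. For C9 it has a charge of -0.18 e on C9 at the reactant end of the path and a charge of -0.05 e on C9 at the transition state.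

Now the orbitals. Partner A has the HOMO of partner A at -7.1 eV at B3LYP-D3(BJ)/def2-SVP and the LUMO of partner A at -1.7 eV at B3LYP-D3(BJ)/def2-SVP. Partner B has the HOMO of partner B at -7.8 eV at B3LYP-D3(BJ)/def2-SVP and the LUMO of partner B at 0.1 eV at B3LYP-D3(BJ)/def2-SVP. Which pairing is the closer one? The gap from the HOMO of partner A to the LUMO of partner B at B3LYP-D3(BJ)/def2-SVP, 7.2 eV, is larger than the gap from the HOMO of partner B to the LUMO of partner A at B3LYP-D3(BJ)/def2-SVP, 6.1 eV.

Then the energies, which I have held back until now. Barriers are counted from the separated molecules; unless something else is named they are given in electronic energy, in the gas phase, at PBE0-D3(BJ)/def2-TZVP//B3LYP-D3(BJ)/def2-SVP. What does it cost to bend the two partners into shape? The electronic distortion energy of partner B at B3LYP-D3(BJ)/def2-SVP in the gas phase, 10.4 kcal/mol, is smaller than that of partner A, 15.5 kcal/mol. Against that cost stands an electronic interaction energy of -12.1 kcal/mol between the two distorted partners at the transition state at B3LYP-D3(BJ)/def2-SVP in the gas phase. I also want the medium on record. Going from the gas phase to the SMD (solvation model based on density) continuum model of toluene at B3LYP-D3(BJ)/def2-SVP, in electronic energy, raises the barrier, counted from the separated molecules, by 1.8 kcal/mol. And for the other solvent, going from the gas phase to the SMD (solvation model based on density) continuum model of acetonitrile at B3LYP-D3(BJ)/def2-SVP, in electronic energy, raises the barrier, counted from the separated molecules, by 3.2 kcal/mol. The overall step comes to a -68.0 kcal/mol reaction energy in electronic energy between the separate, relaxed molecules of the two sides at PBE0-D3(BJ)/def2-TZVP//B3LYP-D3(BJ)/def2-SVP in the gas phase.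

One question remains: how high is the climb? Keeping the structures of the saddle point and of the minima on both sides as B3LYP-D3(BJ)/def2-SVP gave them, the barrier in electronic energy above the separated molecules in the gas phase is 13.9 kcal/mol at B3LYP-D3(BJ)/def2-SVP, 18.7 kcal/mol at M06-2X/6-31G(d), 22.2 kcal/mol at ωB97M-V/def2-TZVP, 19.5 kcal/mol at ωB97X-D/def2-SVP and 16.9 kcal/mol at PBE0-D3(BJ)/def2-TZVP. The blind forecast of 23.0 kcal/mol for the barrier in electronic energy above the separated molecules at PBE0-D3(BJ)/def2-TZVP//B3LYP-D3(BJ)/def2-SVP in the gas phase lies 6.1 kcal/mol over the calculated value. This step's reaction energy is better taken from ωB97M-V/def2-TZVP, which on the same geometries gives -60.4 kcal/mol.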